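In the step `CC(C)(C)[CH:9]=[C:3]=O.FC=[C:7]=[O:6]>>CC(C)(C)[C@@H:9]1[C:3](=O)[O:6]/[C:7]1=C\F`, which bonds change between which atoms, and what do two kinds of calculation make of the barrier of this step and of a next one like it?

As drawn, from left to right, this step is a [2+2] cycloaddition of two ketenes to a 4-alkylidene beta-lactone (the diketene type).

Two bonds form, C9-C7 and C3-O6. Nothing breaks as drawn: C9-C3 drops to a single bond, and C7-O6 drops to a single bond. The left-hand molecule is tert-butylketene. Its central carbon C3 is double-bonded to C9 and to an oxygen that carries no label. C9 is the end carbon of this ketene and bears one hydrogen and the tert-butyl group, a quaternary carbon with three methyl groups. The right-hand molecule is fluoroketene. Its central carbon C7 is double-bonded to O6 and to a carbon without a label, which bears one hydrogen and one fluorine and stands outside the list of bonds that change. The two molecules use different double bonds: tert-butylketene reacts across its carbon-carbon double bond C9-C3, and fluoroketene reacts across its carbon-oxygen double bond C7-O6. The end carbon C9 bonds to the central carbon C7, and the end oxygen O6 bonds to the central carbon C3. New in the product is a four-membered ring of C9, C3, O6 and C7. In it C3 is a carbonyl carbon bearing O6, C7 carries an exocyclic double bond to the fluorine-bearing carbon, and C9, with its hydrogen and tert-butyl group, is a stereocentre, drawn as one enantiomer.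

Barriers from the separated molecules, in electronic energy, in the gas phase, on geometries optimised at B3LYP-D3(BJ)/def2-SVP. +1.3 kcal/mol: by so much this step's barrier moves from B3LYP-D3(BJ)/def2-SVP, 8.6 kcal/mol, to ωB97M-V/def2-TZVP, 9.9 kcal/mol. In its class, 266 steps computed alike, the same change comes to +2.4 kcal/mol in the median and to between +0.7 kcal/mol and +3.4 kcal/mol in eight of ten: this step lies inside that span. In eight of ten or more of these steps the class's median, added to the barrier at B3LYP-D3(BJ)/def2-SVP, gave the barrier at ωB97M-V/def2-TZVP to within 1.7 kcal/mol: on a next step of the class computed alike allow for that much. For this step the sum is 11.0 kcal/mol and the barrier at ωB97M-V/def2-TZVP 9.9 kcal/mol: 1.1 kcal/mol apart, within the allowance.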